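Faced with `NC[CH:2](O)[CH2:9][CH:6]=O>>NC[C:2](O)([CH:6]=O)[CH3:9]`, the forecaster thought of two groups trading places across the carbon-carbon bond that joins C2 to C9. We read the board with that thought in mind. On the left, C2 carries the hydroxyl group, the aminomethyl group and H2, and C9 is a methylene carrying the formyl carbon C6. On the right, C2 carries the hydroxyl group, the aminomethyl group and the formyl carbon C6, and C9 is a methyl group bearing the former H2. So C2-H2 and C9-C6 break, and C9-H2 and C2-C6 form.

The forecaster pictured H2 bridging C2 and C9 in a three-center arrangement, and it pictured C6 doing the same across that bond. It reasoned that no low-lying ionic or radical shortcut would be available. The forecaster judged that such a double shift would be orbitally awkward. The hydroxyl group on C2 was expected to donate some density into the bridging region, and the formyl group was expected to accept density in its carbonyl system. The forecaster assumed that the aminomethyl group would be a spectator. It concluded that the substituents would help the barrier only a little. The forecaster thought that the branching gained at C2 would be roughly cancelled elsewhere, and it judged that the step would be nearly balanced. From that balance it inferred a central transition state, with H2 shared almost equally between C2 and C9. A bridging hydrogen was thought to sit at a similar distance from each carbon, so the forecaster judged that C2-H2 and C9-H2 would have nearly the same length.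

Now for the climb itself. Barriers are counted from the minimum at the reactant end of the path; unless something else is named they are given in electronic energy, in the gas phase, at ωB97M-V/def2-TZVP//B3LYP-D3(BJ)/def2-SVP. The computed step has a barrier in electronic energy above the minimum at the reactant end of the path at ωB97M-V/def2-TZVP//B3LYP-D3(BJ)/def2-SVP in the gas phase that comes to 84.3 kcal/mol. The blind forecast of 76.0 kcal/mol for the barrier in electronic energy above the minimum at the reactant end of the path at ωB97M-V/def2-TZVP//B3LYP-D3(BJ)/def2-SVP in the gas phase lies 8.3 kcal/mol under the calculated value. For the whole change from left to right we write down a reaction energy in electronic energy between the minima at the two ends of the path at ωB97M-V/def2-TZVP//B3LYP-D3(BJ)/def2-SVP in the gas phase that comes to -4.7 kcal/mol. At this level the step is more downhill than the near balance that the forecaster expected.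

Back to the atoms. C2, H2, C9 and C6 are the reacting atoms, and at the transition state they form a ring of four atoms. We begin with the bond that H2 gives up. Our starting distance is C2-H2 at 1.10 Å at the reactant end of the path. Moving up the path, the optimised structure has C2-H2 at 1.24 Å at the transition state. The forecast of 1.35 Å for C2-H2 is 0.11 Å longer than the calculated value. The new bond to H2 stands at this point with C9-H2 at 1.38 Å. The forecast of 1.36 Å for C9-H2 is 0.02 Å shorter than the calculated value and counts as a hit. We then write down C9-H2 at 1.10 Å at the product end of the path.

The formyl carbon gets the same treatment. The bond that C6 gives up has C9-C6 at 1.51 Å at the reactant end of the path and then C9-C6 at 1.53 Å at the transition state. The bond that C6 makes has C2-C6 at 1.62 Å and then C2-C6 at 1.53 Å at the product end of the path.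

We turn from distances to electrons. Bond orders are Wiberg bond orders in the IAO basis and charges are IAO charges, at B3LYP-D3(BJ)/def2-SVP. We set a charge of 0.13 e on H2 at the reactant end of the path beside a charge of 0.23 e on H2 at the transition state. The formyl carbon gives a second pair, a charge of 0.26 e on C6 at the reactant end of the path and a charge of 0.18 e on C6 at the transition state. The bonds to H2 carry a C2-H2 bond order of 0.51 and a C9-H2 bond order of 0.37. The bonds to the formyl carbon carry a C9-C6 bond order of 0.89 and a C2-C6 bond order of 0.74.

How far has each bond come? C2-C6 has made 79% of its change in bond order, and C2-H2 has made 45% of its change in bond order. C9-H2 has made 39% of its change in bond order, and C9-C6 has made 12% of its change in bond order. Along the path C2-C6 changes before C9-C6, and along the path C2-H2 changes before C9-C6. The path has a single stage. On average the four forming and breaking bonds stand at 44% of their change in bond order at the transition state. The blind forecast that the transition state would be central holds: this is a central transition state.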